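The forecaster could see the structures and which bonds change, and it could see no number from the calculation. Drawn out, the step is `O[C@H]1[C@@H](O)[C@H](O)[C@H](CO[C@@H]2O[C@H]([C@@H](O)[C@@H]([C@@H]2O)O)CO)O[C@H]1O[CH:2][c:3]1ccccc1.c1(ccccc1)S(=O)([CH:8]=[CH2:9])=O>>O[C@H]1[C@H]([C@H](O)[C@@H](O[C@H]1OC[C@@H]1O[C@H]([C@H]([C@@H](O)[C@@H]1O)O)O[C@H:2]([c:3]1ccccc1)[CH2:9][CH:8]S(=O)(=O)c1ccccc1)CO)O`. What happens here is an addition of a carbon radical to an alkene bearing an acceptor group. In the substrate, C2 carries one hydrogen, an oxygen and the phenyl ring through C3, and it is drawn as a carbon radical. In the phenyl vinyl sulfone, C8 bears the sulfonyl group and C9 is the terminal carbon of the alkene. In the product C2 and C9 are bonded, C9-C8 falls to a single bond, and C8 is the radical carbon next to sulfur.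

The forecaster reasoned that the radical at C2 would be stabilized by the phenyl ring and by the oxygen lone pairs. It reasoned that the oxygen would make this carbon nucleophilic, and that the sulfonyl group would make the alkene electron-poor. That polar match should lower the barrier. Attack at the unsubstituted C9 should also be easy. Against this, the attacking radical would have to give up its benzylic delocalization, and the new radical at C8 should gain only modest stabilization from sulfur. The forecaster judged the electronic barrier to be noticeably higher than for a simple alkyl radical. The disaccharide substituent on C2 should also get in the way somewhat. Soft motions lost as the partners tighten should add further free energy on top. The forecaster pictured a fairly early transition state, though less early than for a reactive alkyl radical, because the stabilized radical should make the step less exothermic. That picture was expected to fix the length of the forming C2-C9 bond.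

Before any energy appears, one note on the numbers: gas-phase free energy (298 K and 1 atm, low modes treated after Grimme) is meant, measured from the complex of the two partners. Energies and structures come from OrbMol v2, a neural network potential.

The step faces a barrier of 12.0 kcal/mol. The blind guess of 11.0 kcal/mol for the barrier turned out 1.0 kcal/mol too low. For the step as a whole the computation returns a -6.7 kcal/mol reaction energy between the two end minima. The start is one located arrangement of the partners, in one conformer, which need not be the lowest.

Now the geometry. The alkene carbons appear with C9-C8 at 1.32 Å in the path's first minimum, C9-C8 at 1.36 Å in the transition structure and C9-C8 at 1.48 Å at the path's product end. On the other partner, the link from C2 to the phenyl ring appears with C2-C3 of length 1.40 Å at the reactant end, C2-C3 at 1.45 Å in the transition structure and C2-C3 at 1.51 Å at the product end. The new bond itself appears with C2-C9 at 1.55 Å in the path's last minimum and C2-C9 at 2.15 Å at the transition state. The guess of 2.26 Å for C2-C9 ended up 0.11 Å too long. The potential approximates ωB97M-V with def2-TZVPD. The drawing leaves out a hydrogen bond from a hydroxyl hydrogen of the substrate to a sulfonyl oxygen of the phenyl vinyl sulfone, present at the start and at the saddle point.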